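`C1([C@@H](CCC=1)NC(=O)N(c1[c:9]cc(c(c1O)S(=O)(C(C)(C)C)=O)C#N)C[CH:4]=[CH2:1])C`

Which bonds change here, C1-C9 and C1-C4? Read them off the reaction as drawn: `C1([C@@H](CCC=1)NC(=O)N(c1[c:9]cc(c(c1O)S(=O)(C(C)(C)C)=O)C#N)C[CH:4]=[CH2:1])C>>CC(C)(S(=O)(=O)c1c(O)c2[c:9](cc1C#N)[CH2:1][CH:4]CN2C(N[C@@H]1CCC=C1C)=O)C`. This is a six-membered ring closure by an aryl radical on an allyl group. You need one new bond, C1-C9, and as drawn nothing breaks. C1 is the terminal methylene carbon of the allyl group, and C9 is the ring carbon that carries the radical and bears no hydrogen. C1-C4 becomes a single bond, and in the product the radical sits on C4.

What stands around these atoms? C4 is joined through a methylene group to a nitrogen that carries the carbonyl group, and that nitrogen sits on the ring carbon next to C9. On the other side of C9 stands a ring carbon with its hydrogen, and beyond it the cyano group. The remaining ring positions hold the hydroxyl group and the tert-butylsulfonyl group.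

So, how far apart are C1 and C9 at the transition state, and how much has C1-C4 stretched there? The allyl double bond has C1-C4 of length 1.32 Å in the path's first minimum. The new bond comes with a C1-C9 length of 2.34 Å at the saddle, alongside C1-C4 measuring 1.34 Å in the transition state. The closed ring has C1-C9 measuring 1.51 Å at the end of the path, alongside C1-C4 measuring 1.49 Å at the path's product end.

How high is the climb to that transition state? The geometries and energies were obtained with the neural network potential OrbMol v2. For the energies, values are gas-phase electronic energy, counted from the minimum on the reactant side. The calculation returns a barrier that comes to 2.8 kcal/mol. And where does the step end? Next comes a -40.2 kcal/mol reaction energy from one end of the path to the other. The path started from one starting conformer. The potential was trained to match ωB97M-V with def2-TZVPD.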